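When a single group on a diene is varied twelve ways and the partner stays the same, which quantity at the transition state changes from member to member along with the barrier?

All twelve reactions join a substituted diene to the same five-membered ring, `O=C1C=CC(=O)O1`. The cyclopropyl member shows the labels: `C1CC1/[CH:8]=[CH:5]/[CH:9]=[CH2:3].O=C1OC(=O)[CH:1]=[CH:7]1>>O=C1OC(=O)[C@@H:1]2[C@H:8](C3CC3)[CH:5]=[CH:9][CH2:3][C@H:7]12`. Every member carries these labels on its reacting atoms. The diene runs C3, C9, C5, C8, and the partner contributes C7 and C1. Two bonds form, C3-C7 and C8-C1, and the reacting atoms make a ring of six atoms at the transition state. Within that ring C9-C5 rises to a double bond, while C3-C9, C5-C8 and C7-C1 each drop to a single bond. C3 is a methylene end and carries hydrogens alone in every member.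

The group that varies stands on C8. It is bonded directly to a reacting atom in every member. The members sort by the atom that holds the group to C8. Carbon holds it in four: the cyclopropyl member `C=C/C=C/C1CC1`, the methyl member, the methoxymethyl member, with an oxygen bonded to that carbon, and the trifluoromethyl member, with three fluorines on it. Oxygen holds it in two: the methoxy member `C=C/C=C/OC` and the acetoxy member, where that oxygen also bonds to a carbonyl carbon. Sulfur holds it in two, the ethylthio member and the methylthio member `C=C/C=C/SC`, which differ only in the chain beyond the sulfur. A halogen holds it in three, the fluoro member `C=C/C=C/F`, the chloro member and the bromo member. Nitrogen holds it in the nitro member `C=C/C=C/[N+](=O)[O-]` alone.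

How high are the barriers, and do members held by the same atom stand close together? For the energies that come next, the level is ωB97M-V/def2-TZVP//B3LYP-D3(BJ)/def2-SVP in the gas phase and the energies are given in electronic energy, unless something else is named; a barrier is counted from the separated molecules. Beginning with two groups joined through carbon, the barrier in electronic energy above the separated molecules at ωB97M-V/def2-TZVP//B3LYP-D3(BJ)/def2-SVP in the gas phase for the cyclopropyl member, 10.4 kcal/mol, and that for the methyl member, 11.1 kcal/mol, are about the same. Setting a sulfur group beside an oxygen group, the barrier in electronic energy above the separated molecules at ωB97M-V/def2-TZVP//B3LYP-D3(BJ)/def2-SVP in the gas phase for the ethylthio member, 10.0 kcal/mol, and that for the methoxy member, 10.2 kcal/mol, are about the same. The next pair crosses from carbon to a halogen: the barrier in electronic energy above the separated molecules at ωB97M-V/def2-TZVP//B3LYP-D3(BJ)/def2-SVP in the gas phase for the methoxymethyl member, 9.1 kcal/mol, is lower than that for the chloro member, 14.0 kcal/mol. A second pair joins a carbon group to an oxygen group, and in it the barrier in electronic energy above the separated molecules at ωB97M-V/def2-TZVP//B3LYP-D3(BJ)/def2-SVP in the gas phase for the trifluoromethyl member, 15.4 kcal/mol, is higher than that for the acetoxy member, 8.8 kcal/mol. Nitrogen and sulfur meet in the pair where the barrier in electronic energy above the separated molecules at ωB97M-V/def2-TZVP//B3LYP-D3(BJ)/def2-SVP in the gas phase for the methylthio member, 9.2 kcal/mol, is lower than that for the nitro member, 15.8 kcal/mol. Two halogens complete the set: the barrier in electronic energy above the separated molecules at ωB97M-V/def2-TZVP//B3LYP-D3(BJ)/def2-SVP in the gas phase for the fluoro member, 13.6 kcal/mol, and that for the bromo member, 14.1 kcal/mol, are about the same. Over all twelve, the calculation gives a range of 7.0 kcal/mol between the lowest and the highest value of the barrier in electronic energy above the separated molecules at ωB97M-V/def2-TZVP//B3LYP-D3(BJ)/def2-SVP in the gas phase in the series.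

One quantity to test is the charge on C8, the atom that bears the group and takes the new bond to C1. Here charges are IAO charges and bond orders are Wiberg bond orders in the IAO basis, at B3LYP-D3(BJ)/def2-SVP. The members can be read at once on this atom: in rising order of the charge on C8 at the transition state: the ethylthio member, -0.22 e, and the methylthio member, -0.22 e, about the same; the bromo member, -0.17 e, and the trifluoromethyl member, -0.16 e, about the same; the chloro member, -0.12 e; the methoxymethyl member, -0.08 e, and the nitro member, -0.07 e, and the cyclopropyl member, -0.06 e, and the methyl member, -0.06 e, about the same; the acetoxy member, 0.09 e; the methoxy member, 0.13 e; the fluoro member, 0.20 e. Does the charge on C8 go along with the barrier?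

Among the twelve members, in twenty-three of the forty-five pairs that differ in both, the lower barrier in electronic energy above the separated molecules at ωB97M-V/def2-TZVP//B3LYP-D3(BJ)/def2-SVP in the gas phase goes with the more positive charge on C8 at the transition state, in the other twenty-two with the more negative: the two do not go one way together; in six further pairs the barrier differs though that charge does not.

Attention turns to the two forming bonds, C3-C7 and C8-C1. How does the place of each differ with the atom that holds the group, and what does the calculation say of the pair in each member? On the position of the saddle point along the path, the transition state is early in all twelve members. Among the members joined through carbon, the optimised structures show lengths of 2.14 Å for C3-C7 and 2.36 Å for C8-C1 at the transition state of the cyclopropyl member, lengths of 2.18 Å for C3-C7 and 2.33 Å for C8-C1 at the transition state of the methyl member and lengths of 2.21 Å for C3-C7 and 2.30 Å for C8-C1 at the transition state of the methoxymethyl member. The trifluoromethyl group gives lengths of 2.21 Å for C3-C7 and 2.28 Å for C8-C1 at the transition state of the trifluoromethyl member, and C3-C7 and C8-C1 are about equally far along at the transition state of the trifluoromethyl member. With oxygen on C8, the structures have lengths of 2.03 Å for C3-C7 and 2.46 Å for C8-C1 at the transition state of the methoxy member and lengths of 2.11 Å for C3-C7 and 2.41 Å for C8-C1 at the transition state of the acetoxy member. For the methoxy group, at the transition state of the methoxy member, C8-C1 is less advanced than C3-C7. The sulfur groups give lengths of 2.02 Å for C3-C7 and 2.53 Å for C8-C1 at the transition state of the ethylthio member and lengths of 2.02 Å for C3-C7 and 2.53 Å for C8-C1 at the transition state of the methylthio member. In these two, C3-C7 is further along than C8-C1 at the transition state of the ethylthio member, and at the transition state of the methylthio member, C8-C1 is less advanced than C3-C7. The halogens show lengths of 2.19 Å for C3-C7 and 2.31 Å for C8-C1 at the transition state of the fluoro member, lengths of 2.15 Å for C3-C7 and 2.33 Å for C8-C1 at the transition state of the chloro member and lengths of 2.15 Å for C3-C7 and 2.33 Å for C8-C1 at the transition state of the bromo member. The nitro group, the one group held by nitrogen, gives lengths of 2.21 Å for C3-C7 and 2.27 Å for C8-C1 at the transition state of the nitro member, and C3-C7 and C8-C1 are about equally far along at the transition state of the nitro member.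

And the C8-C1 distance at the transition state, does it go along with the barrier?

Among the twelve members, in thirty-five of the thirty-nine pairs that differ in both, the lower barrier in electronic energy above the separated molecules at ωB97M-V/def2-TZVP//B3LYP-D3(BJ)/def2-SVP in the gas phase goes with the longer C8-C1 distance at the transition state, in the other four with the shorter; in twelve further pairs the barrier differs though that distance does not.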